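How do these two small molecules join into a ring of four atoms, and how high is the climb on the way?

Let us start from the drawings and take one thing at a time. The reaction as drawn is `O/[N:4]=[CH:3]\O.C/[CH:5]=[CH:1]\N>>C[CH:5]1[CH:3](O)[N:4](O)[CH:1]1N`. In `O/[N:4]=[CH:3]\O`, C3 carries a hydroxyl group and is doubly bonded to N4, which carries a hydroxyl group of its own. In `C/[CH:5]=[CH:1]\N`, C1 carries an amino group and is doubly bonded to C5, which carries a methyl group. Compare the two sides and you can list the bonds. Two bonds form, C5-C3 and C1-N4. C1-C5 drops to a single bond, and C3-N4 drops to a single bond. The product `C[CH:5]1[CH:1](N)[N:4](O)[CH:3]1O` holds a ring of four atoms, with C5 bonded to C3, C3 to N4, N4 to C1 and C1 back to C5.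

What would one expect from these structures alone? The forecaster reasoned that the amino group on C1 would make C5 the electron-rich end of its double bond. It reasoned that C3 would be the electrophilic end and that N4 would be the place for negative charge to settle. The forecaster expected C5 to attack C3 first, and it expected C1-N4 to close the ring after that. The path should then run in two stages through a single saddle point. The forecaster argued that the barrier would have to pay for separated charge with no solvent to help and for a forming ring of four atoms. The forecaster judged that the transition state would be central.

Now we turn to the calculation, and two conventions come first. For the energies, barriers are counted from the complex of the two partners; unless something else is named they are given in electronic energy, in the gas phase, at B3LYP-D3(BJ)/def2-SVP. For the bonds, by bond order is meant the Wiberg bond order in the IAO basis, by charge the IAO charge.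

Where does the transition state lie? The transition state comes at 35% of the stretch of the path in which the bonds change. The blind forecast that the transition state would be central does not hold: judged by how far the bond changes have come, the transition state is early. The atoms to look at there are C5, C3, C1 and N4: at 35% of the stretch of the path in which the bonds change the electronic energy at B3LYP-D3(BJ)/def2-SVP in the gas phase is 54.3 kcal/mol above the complex of the two partners, with C5-C3 at 1.85 Å (bond order 0.55), C1-N4 at 2.38 Å (0.13). The climb to that point comes out as a 54.3 kcal/mol barrier in electronic energy above the complex of the two partners at B3LYP-D3(BJ)/def2-SVP in the gas phase. Beside it stands a 53.1 kcal/mol barrier in electronic energy above the complex of the two partners at ωB97M-V/def2-TZVP//B3LYP-D3(BJ)/def2-SVP in the gas phase. The height of the climb: the blind forecast of 30.0 kcal/mol for the barrier in electronic energy above the complex of the two partners at B3LYP-D3(BJ)/def2-SVP in the gas phase came out 24.3 kcal/mol too low. At the transition state, C5-C3 is further along than C1-N4. Regarding the sequence of C5-C3 and C1-N4, the blind forecast that C5-C3 would change before C1-N4 along the path has the numbers leaning in its favour: they put C5-C3 ahead, though not by enough on every measure for a firm call. The forecast that the path would run in two stages does not hold: the path has a single stage.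

Then take C5-C3 and C1-N4 again on the descent: at 75% of the stretch of the path in which the bonds change the electronic energy at B3LYP-D3(BJ)/def2-SVP in the gas phase is 28.9 kcal/mol above the complex of the two partners, with C5-C3 at 1.54 Å (bond order 0.95), C1-N4 at 1.98 Å (0.67). At 75% of that stretch the path is not yet at its end: the energy there lies 25.5 kcal/mol above the minimum at the product end of the path. The step as a whole has a 3.4 kcal/mol reaction energy in electronic energy between the minima at the two ends of the path at B3LYP-D3(BJ)/def2-SVP in the gas phase.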